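Let us begin with what the two paths share. You start both from the same pair of molecules, the ketene `O=[C:6]=[C:4](F)F` and the alkyne `CCC[C:7]#[C:8]C(F)(F)F`. What happens to them in general terms? Two new carbon-carbon bonds form, and each product holds a four-membered ring. In both paths C4-C6 drops to a single bond, and the triple bond C7-C8 becomes a double bond. The carbonyl group stays in place on C6, and the two fluorines stay on C4.

So where is the fork? Look at the ends of the alkyne. C7 carries the propyl chain and C8 carries the trifluoromethyl group. The ketene also has two different ends, the carbonyl carbon C6 and the difluorinated carbon C4. You can pair these four atoms in two ways, and each pairing is one path.

Here is the heavier-group carbon to carbonyl carbon path: `O=[C:6]=[C:4](F)F.CCC[C:7]#[C:8]C(F)(F)F>>CCC[C:7]1=[C:8](C(F)(F)F)[C:6](=O)[C:4]1(F)F`. Read the labels and you see C6-C8 and C4-C7 form, which puts the carbonyl carbon next to the carbon with the trifluoromethyl group. Now the lighter-group carbon to carbonyl carbon path: `O=[C:6]=[C:4](F)F.CCC[C:7]#[C:8]C(F)(F)F>>CCC[C:7]1=[C:8](C(F)(F)F)[C:4](F)(F)[C:6]1=O`. This time C6-C7 and C4-C8 form, and the carbonyl carbon ends up next to the carbon with the propyl chain.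

That leaves several open questions for you. How long are the new bonds at each transition state? Do the two bonds of a pair grow evenly? What barrier does each path have, and what separates the two transition states?

You will want a measure of bond change beside the distances. By bond order is meant the Wiberg bond order in the IAO basis, at B3LYP-D3(BJ)/def2-SVP.

Take the heavier-group carbon to carbonyl carbon path and go to its transition state. The optimised structure has 2.86 Å for C4-C7 and 2.01 Å for C6-C8 at the transition state of the heavier-group carbon to carbonyl carbon path. Which of the two new bonds has come further? Here C6-C8 is further along than C4-C7 at the transition state of the heavier-group carbon to carbonyl carbon path. And how far has the pair come? In the calculation, on average the two forming bonds stand at 19% of their change in bond order at the transition state of the heavier-group carbon to carbonyl carbon path.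

Now turn to the lighter-group carbon to carbonyl carbon path, where the pairing of the atoms is swapped. Its optimised structure has 2.70 Å for C4-C8 and 1.95 Å for C6-C7 at the transition state of the lighter-group carbon to carbonyl carbon path. Which bond has come further this time? Here C6-C7 is further along than C4-C8 at the transition state of the lighter-group carbon to carbonyl carbon path. And the pair as a whole? The computed structure tells you that on average the two forming bonds stand at 22% of their change in bond order at the transition state of the lighter-group carbon to carbonyl carbon path.

You have both structures, so it is time for energies. Note the convention: here the level is ωB97M-V/def2-TZVP//B3LYP-D3(BJ)/def2-SVP in the gas phase, energies are told in electronic energy and a barrier is measured from the separated molecules, save where something else is named. What barrier does each path have? From the lighter-group carbon to carbonyl carbon path to the heavier-group carbon to carbonyl carbon path the barrier in electronic energy above the separated molecules at ωB97M-V/def2-TZVP//B3LYP-D3(BJ)/def2-SVP in the gas phase goes down by 3.0 kcal/mol, from 10.7 kcal/mol to 7.7 kcal/mol. For the verdict, the heavier-group carbon to carbonyl carbon path is favoured over the lighter-group carbon to carbonyl carbon path, of the paths computed.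

What about the products at the end of each path? For the ring with the carbonyl carbon on C8, the calculation comes to a reaction energy of -74.7 kcal/mol in electronic energy between the separate, relaxed molecules of the two sides at ωB97M-V/def2-TZVP//B3LYP-D3(BJ)/def2-SVP in the gas phase on the heavier-group carbon to carbonyl carbon path. For the ring with the carbonyl carbon on C7, it comes to a reaction energy of -73.7 kcal/mol in electronic energy between the separate, relaxed molecules of the two sides at ωB97M-V/def2-TZVP//B3LYP-D3(BJ)/def2-SVP in the gas phase on the lighter-group carbon to carbonyl carbon path.

Now lay the two transition states side by side, one question at a time. How evenly have the two new bonds grown at each? The synchronicity at the transition state of the lighter-group carbon to carbonyl carbon path, 0.46, is larger than that at the transition state of the heavier-group carbon to carbonyl carbon path, 0.40. And the progress of each pair? The mean share of their change in bond order that the two forming bonds have made at the transition state of the lighter-group carbon to carbonyl carbon path, 22%, and that at the transition state of the heavier-group carbon to carbonyl carbon path, 19%, are about the same. Where do the two structures stand along their paths? Here the transition state is early in both paths.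

Finally, how far does the gap hang on the method of calculation? Read the barriers above beside one further comparison, in which the barrier in electronic energy above the separated molecules at B3LYP-D3(BJ)/def2-SVP in the gas phase on the heavier-group carbon to carbonyl carbon path, 2.0 kcal/mol, is lower than that on the lighter-group carbon to carbonyl carbon path, 5.8 kcal/mol.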